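How high is the barrier that separates the two forms of this amide? The compound is this one: `c1[cH:5][c:6](ccc1OC)[NH:3][C:7]([C@@:1]12C=C[C@@H](O)[C@H](C2)C(C1)=C)=[O:4]`. C1 is a quaternary ring carbon of a bicyclic cage that also carries a ring alkene, a hydroxyl group and an exocyclic methylene. C1 is bonded to the carbonyl carbon C7, C7 is bonded to O4 and N3, and N3 holds H3 and C6 of a para-methoxyphenyl ring, with C5 as the ortho carbon beside C6. The motion is a rotation around the bond from carbon to nitrogen of an N-aryl amide. H3 and C6 trade places: H3 is on the side of O4 at the outset, C6 at the finish. The neural network potential OrbMol v2 provided both geometries and energies.

The forecaster had a note on the starting form, the drawing and the kind of step, and no number. It took the start for the less favoured amide form, reasoning that H3 beside O4 pushed the aryl ring on N3 toward C1 and its cage. The ring then had to twist out of the amide plane, giving up some conjugation and staying in contact with the cage. At the end it pictured C6 beside O4, the usual arrangement for a secondary amide, with the small hydrogen facing the cage and the ring free to lie almost coplanar, helped by a weak contact between the hydrogen on C5 and O4. It therefore judged the end clearly lower, partly from intrinsic preference and partly from relief of crowding. For the barrier it reasoned that the lone pair on N3 was already shared with the aryl ring, only partly offset by the para methoxy group, that less amide resonance was lost at the saddle, and that the large acyl group favoured the twisted geometry. At the saddle it had N3 pyramidalise and its lone pair leave the carbonyl, stretching C7-N3.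

The zero is the starting minimum, in gas-phase electronic energy, save where noted. The calculation locates a saddle point 12.6 kcal/mol above the start in electronic energy. The path was followed from one starting conformer. Thermal corrections give 12.2 kcal/mol as the free energy of activation at 298 K and one atmosphere (low modes after Grimme). The guess for the barrier in electronic energy, 13.0 kcal/mol, turned out 0.4 kcal/mol too high. The same saddle point stands at 15.3 kcal/mol in electronic energy for the reverse step. The step ends 2.7 kcal/mol below its start in electronic energy. In free energy at 298 K the end lies at -3.3 kcal/mol against the start. For end minus start in electronic energy the forecast was -5.0 kcal/mol, 2.3 kcal/mol too low. OrbMol v2 was fitted to ωB97M-V in def2-TZVPD.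

The geometry along the path supplies the remaining numbers. C7-N3 moves from 1.37 Å at the outset to 1.45 Å at the top and to 1.36 Å at the finish. On the axis at the transition state the forecaster named 1.43 Å, which is 0.02 Å too short. The total of the bond angles around N3 moves from 358° through about 335° at the top to 360°. At the outset the torsion O4-C7-N3-H3 is about 5°, at the top 65°, at the finish about 180°. The torsion O4-C7-N3-C6 passes from about 170° at the outset to -61° at the top and to about -5° at the finish. At the top H3 and C6 straddle the carbonyl plane and lean toward O4. The group joined through C1-C7 turns as well, and the group joined through N3-C6 turns as well. At the outset the twist about N3-C6 (zero when flat) is about 90°, at the top about 30°, at the finish about 30°. At the top C7-C1 comes to 1.51 Å; it is 1.53 Å at the outset and 1.52 Å at the finish. Just one of the two ways over the top was computed.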